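Look at the drawing with me, and start from the groups at the reacting atoms: `Fc1cccc(C2([S@@H+:8][SiH2-:4])CC2)c1>>Fc1cccc(C2([S:8][SiH3:4])CC2)c1`. As drawn, from left to right, this step is a shift of a hydrogen from sulfur to silicon in the Lewis adduct of a silylene with a single thiol molecule, the second half of the insertion into the S-H bond, computed in the gas phase. What sits on sulfur in the reactant? S8 has three partners, H8, Si4 and a carbon of a three-membered ring, and it bears the formal positive charge. That ring carbon, right next to S8, also holds a benzene ring, and on the benzene ring you find a fluorine meta to the point of attachment. And what sits on silicon? Si4 bears the formal negative charge and carries two hydrogens besides its bond to S8. Which bonds change between the two sides? S8-H8 breaks and Si4-H8 forms, as H8 passes from S8 to Si4. What do you have on the right, then? A neutral silyl sulfide, in which S8 has two partners, the ring carbon and Si4, and Si4 carries three hydrogens, the former H8 among them. Neither of these two atoms bears a formal charge there. All barriers rest on electronic energies from B3LYP-D3(BJ)/def2-SVP; each barrier stands above the reactant at its lowest located minimum; nothing was optimised in a solvent model: the gas-phase geometries are kept, and the energy in such a model is computed on them as they are. The barrier of this step is 15.2 kcal/mol in the gas phase, 17.3 kcal/mol in a conductor-like polarizable continuum model of toluene; the shift with the change of medium is +2.1 kcal/mol. Across the 141 steps counted in this class, the median of the shifts is +2.0 kcal/mol, and +1.5 kcal/mol to +2.4 kcal/mol is the span of eight in ten; this step is one of the counted; it lies within that span. When a further step of the class is taken up, the barrier in the gas phase plus 2.0 kcal/mol serves as the estimate of the one in the conductor-like model of toluene; that estimate has a margin of 0.5 kcal/mol, the span's greatest distance from the median; the margin speaks of the shift alone and leaves open whether the continuum model is right. Worked through for this step, 15.2 kcal/mol plus 2.0 kcal/mol equals 17.2 kcal/mol; the calculation in the conductor-like model of toluene gives 17.3 kcal/mol; the gap, 0.1 kcal/mol, lies inside the margin; the barrier in the gas phase, left as it is, lies 2.1 kcal/mol from the value computed in the conductor-like model of toluene.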